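`C[Si](C)(C)O[C:4]1=[CH:9][C@@H:3](C)[S:6](=O)(=O)[CH2:8]1>>C[Si](C)(C)O[C:4](/[CH:9]=[CH:3]/C)=[CH2:8].O=[S:6]=O`

`C[C@H:3]1[CH:9]=[C:4](c2cccc(C#N)c2)[CH2:8][S:6]1(=O)=O>>C/[CH:3]=[CH:9]/[C:4](c1cccc(C#N)c1)=[CH2:8].O=[S:6]=O`

Each of the two reactions drawn here, read from left to right, is a cheletropic loss of sulfur dioxide from a 3-sulfolene to a diene.

The two starting materials differ in constitution at one spot, the group on C4. The trimethylsiloxy member carries an oxygen there, and that oxygen carries a silicon with three methyl groups. The 3-cyanophenyl member carries a benzene ring there, joined to C4 through a ring carbon, with a cyano group at the meta position of that benzene ring. The rest of the drawing reads the same way in both, except that C3, the only stereocentre, is drawn with opposite configurations, which has no effect on the barriers. Each starting material is a five-membered ring of one sulfur and four carbons, with two oxygens double-bonded to the sulfur and one carbon-carbon double bond in the ring. Going round the ring by labels: S6 is bonded to C3, which bears a methyl group and a hydrogen; C3 is bonded to C9; C9 is double-bonded to C4; C4 is bonded to C8, a methylene; and C8 closes the ring at S6. In both members C3-S6 and C8-S6 break. Along the carbon chain, C3-C9 rises to a double bond, C4-C8 rises to a double bond, and C9-C4 drops to a single bond. The changed group sits on C4, which keeps its three neighbours: C8, C9 and the group itself. It stands next to C8, one of the two carbons cut from S6, with C9 between it and C3, the other. The products are sulfur dioxide, which holds S6 and its two oxygens, and an open-chain diene with a terminal methylene at C8, the changed group still on C4, and the methyl group still on C3.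

A barrier means, for both members, the height above the reactant at its lowest located minimum; the kind of energy and the medium stay the same throughout: electronic energy, in the gas phase; which barrier is the lower is said only for gaps over 1.0 kcal/mol; no structure is optimised anew for either level: the geometries are those of B3LYP-D3(BJ)/def2-SVP.

At B3LYP-D3(BJ)/def2-SVP the calculation gives 15.1 kcal/mol for the trimethylsiloxy member and 18.9 kcal/mol for the 3-cyanophenyl member: the two lie 3.8 kcal/mol apart, and the trimethylsiloxy member has the lower barrier.

The trimethylsiloxy member comes to a barrier of 20.0 kcal/mol at B3LYP-D3(BJ)/def2-TZVP, the 3-cyanophenyl member to one of 22.9 kcal/mol, a gap of 2.9 kcal/mol with the trimethylsiloxy member as the lower.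

From B3LYP-D3(BJ)/def2-SVP to B3LYP-D3(BJ)/def2-TZVP the trimethylsiloxy member's barrier moves by +4.9 kcal/mol and the 3-cyanophenyl member's by +4.0 kcal/mol; the gap, the 3-cyanophenyl member's barrier less the trimethylsiloxy member's, goes from +3.8 kcal/mol to +2.9 kcal/mol: a move of 0.9 kcal/mol.

For the 438 pairs counted in this class, which 294 reactions make up, by size, the median move is 4.9 kcal/mol for a barrier and 0.5 kcal/mol for a gap, and eight gaps of ten move by 1.2 kcal/mol or less; among the 266 pairs with a called gap at B3LYP-D3(BJ)/def2-SVP the order is the same at B3LYP-D3(BJ)/def2-TZVP for 223, the other way round for none and too close to call for 43; the count takes in this pair too.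

Turning to a further pair of the class, take the gap at B3LYP-D3(BJ)/def2-SVP as the estimate of the gap at B3LYP-D3(BJ)/def2-TZVP, usually to within 1.2 kcal/mol; against a gap's 0.5 kcal/mol, a barrier's own median move is 4.9 kcal/mol: twice as much or more; the 1.2 kcal/mol comes from the spread of the gaps' moves and says nothing of the error of either level.

Worked on this pair: a move of 0.9 kcal/mol, within the allowance of 1.2 kcal/mol; the order of the two holds, with the trimethylsiloxy member the lower at B3LYP-D3(BJ)/def2-SVP as at B3LYP-D3(BJ)/def2-TZVP.

How often such an estimate holds was counted on some computed cases of the class; for further cases it may hold less often.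

The barriers are better taken from ωB97M-V/def2-TZVP, which on the same geometries gives 29.4 kcal/mol for the trimethylsiloxy member and 31.9 kcal/mol for the 3-cyanophenyl member.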